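The groups at the reacting atoms can be read straight off the drawing: `C[CH:4]=[C:1]=O.CC(C)(C)C=[C:5]=[O:7]>>CC(C)(C)/C=[C:5]1/[C@@H:4](C)[C:1](=O)[O:7]1`. The step drawn here, read from left to right, is a [2+2] cycloaddition of two ketenes to a 4-alkylidene beta-lactone (the diketene type). On the left stand two separate molecules. Methylketene, `C[CH:4]=[C:1]=O`, has its methyl group on C4, and C4 is double-bonded to the central ketene carbon C1. tert-Butylketene, `CC(C)(C)C=[C:5]=[O:7]`, has its tert-butyl group on the carbon next to C5; C5 is the central ketene carbon, double-bonded to its oxygen O7. On the right stands one molecule, `C[C@H:4]1[C:1](=O)[O:7]/[C:5]1=C\C(C)(C)C`, built on a four-membered ring. Each molecule of the left side supplies two ring atoms: C4 and C1 come from methylketene, C5 and O7 from tert-butylketene. Two bonds are new. C4-C5 forms between the substituted carbon of methylketene and the central carbon of tert-butylketene, and C1-O7 forms between the central carbon of methylketene and the oxygen of tert-butylketene. C4-C1 drops to a single bond, and C5-O7 drops to a single bond. C1 is now the lactone carbonyl carbon, and O7 is the ring oxygen. C4 now carries four different groups and is drawn as a stereocentre of one fixed configuration. The double bond outside the ring, from C5 to the carbon with the tert-butyl group, is drawn with a defined geometry, tert-butyl on the same side as O7. Both reaction energies are differences between the separate, relaxed molecules of the two sides, product side less reactant side; a single level serves throughout, B3LYP-D3(BJ)/def2-SVP in the gas phase, for geometries and harmonic frequencies too; the class is one in which two molecules become one; each species counts as an ideal gas at 1 atm, 298.15 K. The electronic reaction energy of this step, -30.3 kcal/mol, becomes -12.6 kcal/mol in free energy: the correction amounts to +17.7 kcal/mol. By itself the entropy term is +14.3 kcal/mol: of two molecules' translation and rotation only one molecule's is left in the product; zero-point energy and thermal enthalpy make up the other +3.4 kcal/mol of the correction. Class aside, over 22,021 computed steps in which two molecules become one, none larger than 28 non-hydrogen atoms, the median of the corrections is +18.1 kcal/mol and four in five fall between +16.1 kcal/mol and +19.7 kcal/mol; without a class to go by, the estimate is the electronic reaction energy plus 18.1 kcal/mol, give or take 2.0 kcal/mol. That count is mostly of cycloadditions, though, and a whole class of any kind can lie outside its margin, often at about 15 kcal/mol. For the 134 steps counted in this class alone the correction has a median of +17.4 kcal/mol and spans +16.9 kcal/mol to +18.1 kcal/mol in four cases of five; this step lies inside that range. For a further step of the class: add 17.4 kcal/mol to its electronic reaction energy to obtain the one in free energy; margin 0.7 kcal/mol, that range's farthest reach from its median; it is the correction's spread that the margin measures: how accurate the reaction energy is at this level is another matter. Here the rule by the count of molecules yields -12.2 kcal/mol and the calculation -12.6 kcal/mol: a gap of 0.4 kcal/mol, inside that rule's margin of 2.0 kcal/mol. Worked with the class's median, -30.3 kcal/mol plus 17.4 kcal/mol comes to -12.9 kcal/mol, 0.3 kcal/mol from the computed -12.6 kcal/mol, inside the class's margin of 0.7 kcal/mol; the nearer estimate is the class's.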